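The molecule at the start, `C[C:5]([CH3:3])([CH2:1]C#N)[N+:9](C)(C)[O-:10]`, has a formally positive nitrogen, N9, bonded to a formally negative oxygen, O10. N9 also carries two methyl groups, and its fourth bond goes to C5, a carbon that holds no hydrogen of its own. C5 bears two methyl groups and a methylene carbon, and that methylene carbon bears the cyano group. The hydrogens on the carbons next to C5 are thus of two kinds: those of the two equivalent methyl groups, and the two on the methylene carbon beside the cyano group.

Each kind of hydrogen opens one branch. Where the methylene carbon gives up a hydrogen, that carbon is labelled C1 and the hydrogen is called H1: `C[C:5](C)([CH2:1]C#N)[N+:9](C)(C)[O-:10]>>C[C:5](C)=[CH:1]C#N.C[N:9](C)[OH:10]`. In this drawing H1-C1 breaks, H1-O10 forms and C5-N9 breaks, while C1-C5 rises to a double bond. The products are `CC(C)=CC#N`, with the cyano group directly on the new double bond, and `CN(C)O`. Where a methyl group gives up a hydrogen, its carbon is labelled C3 and the hydrogen is called H3: `C[C:5](CC#N)([CH3:3])[N+:9](C)(C)[O-:10]>>C[C:5](CC#N)=[CH2:3].C[N:9](C)[OH:10]`. Here H3-C3 breaks, H3-O10 forms and C5-N9 breaks, while C3-C5 rises to a double bond. The alkene is now `C=C(C)CC#N`, with the cyano group on the methylene carbon beside the double bond, and the second product is again `CN(C)O`. The bonds change in the same way in both branches, which go by the names methylene hydrogen path and methyl hydrogen path.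

The forecaster reasoned that the carbon giving up its hydrogen would carry a good deal of negative charge at the transition state. The forecaster argued that the cyano group on C1 would delocalise that charge, and that C3 would have nothing to help it. The forecaster expected that the conjugation of the new double bond with the cyano group would be felt in part at the transition state. The forecaster thought that the extra hydrogens of the methyl groups would count for little against the cyano group. The forecaster expected that the methylene hydrogen path would have the lower barrier, and it thought that a definite gap would separate the two paths.

Energies are given in electronic energy at ωB97M-V/def2-TZVP//B3LYP-D3(BJ)/def2-SVP in the gas phase and a barrier is counted from the reactant at its lowest located minimum, unless something else is named. For the ordering of the two paths, the blind forecast that the methylene hydrogen path would have the lower barrier holds: the barrier in electronic energy above the reactant at its lowest located minimum at ωB97M-V/def2-TZVP//B3LYP-D3(BJ)/def2-SVP in the gas phase on the methyl hydrogen path, 26.7 kcal/mol, is higher than that on the methylene hydrogen path, 17.2 kcal/mol. The blind forecast of 4.0 kcal/mol for the gap by which the methylene hydrogen path would lie below the other, both barriers taken in electronic energy above the reactant at its lowest located minimum at ωB97M-V/def2-TZVP//B3LYP-D3(BJ)/def2-SVP in the gas phase, came out 5.5 kcal/mol too small. The methylene hydrogen path is favoured over the methyl hydrogen path, of the paths computed, and the barrier in electronic energy above the reactant at its lowest located minimum at ωB97M-V/def2-TZVP//B3LYP-D3(BJ)/def2-SVP in the gas phase of the methylene hydrogen path lies 9.5 kcal/mol below that of the methyl hydrogen path.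

The two sides of each equation can also be set against each other: the reaction energy in electronic energy between the separate, relaxed molecules of the two sides at ωB97M-V/def2-TZVP//B3LYP-D3(BJ)/def2-SVP in the gas phase on the methyl hydrogen path, 5.7 kcal/mol, is higher than that on the methylene hydrogen path, 0.9 kcal/mol. The same two transition states carry a second pair of barriers: the barrier in electronic energy above the reactant at its lowest located minimum at B3LYP-D3(BJ)/def2-SVP in the gas phase on the methylene hydrogen path, 10.9 kcal/mol, is lower than that on the methyl hydrogen path, 17.3 kcal/mol.

The next questions concern the saddle points themselves: how the changing bonds stand in each, and how the charge lies over the reacting atoms. For these, by bond order is meant the Wiberg bond order in the IAO basis, by charge the IAO charge, at B3LYP-D3(BJ)/def2-SVP. The saddle point on the way to `C[C:5](C)=[CH:1]C#N` shows 1.24 Å for H1-O10 and 1.37 Å for H1-C1 and 1.94 Å for C5-N9 at the transition state of the methylene hydrogen path. H1-C1 and H1-O10 are about equally far along at the transition state of the methylene hydrogen path. The saddle point on the way to `[CH2:3]=[C:5](C)CC#N` shows 1.31 Å for H3-O10 and 1.29 Å for H3-C3 and 2.20 Å for C5-N9 at the transition state of the methyl hydrogen path. H3-C3 and H3-O10 are about equally far along at the transition state of the methyl hydrogen path. The transition state is central in both paths. Across the pair, C5-N9 at the transition state of the methyl hydrogen path, 2.20 Å, is longer than that bond at the transition state of the methylene hydrogen path, 1.94 Å.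

On the oxygen, the charge on O10 at the transition state of the methyl hydrogen path, -0.49 e, and that at the transition state of the methylene hydrogen path, -0.51 e, are about the same. At the nitrogen, the charge on N9 at the transition state of the methyl hydrogen path, 0.10 e, is more negative than that at the transition state of the methylene hydrogen path, 0.15 e. At the carbon bonded to that nitrogen, the charge on C5 at the transition state of the methylene hydrogen path, 0.14 e, is more positive than that at the transition state of the methyl hydrogen path, 0.09 e. Does the charge on C5 at the transition state go along with the barrier in this pair?

In this pair the lower barrier in electronic energy above the reactant at its lowest located minimum at ωB97M-V/def2-TZVP//B3LYP-D3(BJ)/def2-SVP in the gas phase goes with the more positive charge on C5 at the transition state.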